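`Brc1ccc([C:1]2=[CH:2][CH2:6][CH2:7]2)cc1>>Brc1ccc([C:1]([CH:2]=[CH2:6])=[CH2:7])cc1`

`O=C(C(F)(F)F)[C:1]1=[CH:2][CH2:6][CH2:7]1>>O=C(C(F)(F)F)[C:1]([CH:2]=[CH2:6])=[CH2:7]`

As drawn, from left to right, either reaction is an electrocyclic ring opening of a cyclobutene.

Both reactions start from the same four-membered carbon ring, and its atoms carry the same labels in each. The ring runs C1, C2, C6, C7 and back to C1, with a double bond between C1 and C2; C2 carries one hydrogen, and C6 and C7 are methylene carbons. In each reaction C6-C7 breaks and the ring opens. As drawn, C2-C1 drops to a single bond, C6-C2 rises to a double bond, and C1-C7 rises to a double bond. The one group that is changed sits on C1. The 4-bromophenyl member has a benzene ring there, with bromine on the ring carbon opposite the point of attachment. The trifluoroacetyl member has a ketone carbonyl there, whose carbon also bears a trifluoromethyl group. C1 is an atom of the ring double bond, and it stands directly next to C7, one end of the breaking bond. Each product is an open-chain diene with terminal methylene carbons at C6 and C7, and the group stays on C1: an aryl diene from the 4-bromophenyl member, a diene ketone from the trifluoroacetyl member.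

For either member a barrier is the height above the reactant at its lowest located minimum; every barrier below is an electronic energy at B3LYP-D3(BJ)/def2-SVP; each structure is the one optimised in the gas phase, and the solvent model is laid on it by a single point; a gap is called only where it is larger than 1.0 kcal/mol.

In the gas phase, the 4-bromophenyl member has a barrier of 35.5 kcal/mol and the trifluoroacetyl member one of 34.1 kcal/mol; between the two lies a gap of 1.4 kcal/mol, the trifluoroacetyl member being the lower.

In a conductor-like polarizable continuum model of acetonitrile one finds a barrier of 35.4 kcal/mol for the 4-bromophenyl member and of 33.6 kcal/mol for the trifluoroacetyl member: the two lie 1.8 kcal/mol apart, and the trifluoroacetyl member has the lower barrier.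

The 4-bromophenyl member's barrier moves by -0.1 kcal/mol from the gas phase to the conductor-like model of acetonitrile, the trifluoroacetyl member's by -0.5 kcal/mol; the gap between the two, counted as the trifluoroacetyl member's barrier less the 4-bromophenyl member's, changes from -1.4 kcal/mol to -1.8 kcal/mol, by 0.4 kcal/mol.

For the 177 pairs counted in this class, which 120 reactions make up, by size, the median move is 0.2 kcal/mol for a barrier and 0.2 kcal/mol for a gap, and eight gaps of ten move by 0.4 kcal/mol or less; where the gap is called in the gas phase, in 110 pairs, the order holds in the conductor-like model of acetonitrile in 108, turns in none and is too close to call in 2; this pair is one of those counted.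

As for a further pair of this class, the gap in the gas phase stands for the gap in the conductor-like model of acetonitrile, give or take 0.4 kcal/mol in eight cases of ten; against a gap's 0.2 kcal/mol, a barrier's own median move is 0.2 kcal/mol: no more; these numbers are on the change of medium alone, not on how true the continuum model is.

This pair's own move of the gap, 0.4 kcal/mol, lies within the 0.4 kcal/mol of eight in ten; the trifluoroacetyl member has the lower barrier in the gas phase and in the conductor-like model of acetonitrile alike: the order holds.

How often such an estimate holds was counted on some computed cases of the class; for further cases it may hold less often.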